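`N#CC[N:4]=[N+:3]=[N-:9].C/[CH:6]=[CH:7]\C#N`

Five atoms make the ring at the saddle point: N4, N3, N9, C6, C7. I start there. Three of them come from the azide `N#CCN=[N+]=[N-]`, with labels `N#CC[N:4]=[N+:3]=[N-:9]`. Two come from the alkene `C/C=C\C#N`, with labels `C/[CH:6]=[CH:7]\C#N`.

I read off the groups. N4 carries the cyanomethyl group. N9 is the free end of the azide and bears the formal negative charge; N3 in the middle bears the positive one. C6 carries the methyl group. C7 carries the cyano group.

Now the bonds. N4-C7 forms. N9-C6 forms. C7-C6 drops to a single bond. N4-N3 drops to a single bond. That gives `C[C@H]1N=NN(CC#N)[C@H]1C#N`, a five-membered ring with three nitrogens in a row, and the formal charges are gone.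

The saddle point and the minima on both sides were optimised at B3LYP-D3(BJ)/def2-SVP. Every other level is a single point on those geometries. I fix the convention: what follows is electronic energy at B3LYP-D3(BJ)/def2-SVP in the gas phase wherever nothing else is named, with each barrier counted from the separated molecules.

What is open? What does each of the other levels do to the barrier? And how high is the barrier at each one?

Shifts come before heights. I take the same functional name with the Pople basis and leave the dispersion term off: set against B3LYP-D3(BJ)/def2-SVP, B3LYP/6-31G(d)//B3LYP-D3(BJ)/def2-SVP raises the barrier, counted from the separated molecules, by 5.7 kcal/mol, both in electronic energy in the gas phase.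

I put the dispersion term back: set against B3LYP-D3(BJ)/def2-SVP, B3LYP-D3(BJ)/6-31G(d)//B3LYP-D3(BJ)/def2-SVP lowers the barrier, counted from the separated molecules, by 1.1 kcal/mol, both in electronic energy in the gas phase.

Then the Minnesota level: set against B3LYP-D3(BJ)/def2-SVP, M06-2X/6-311+G(d,p)//B3LYP-D3(BJ)/def2-SVP raises the barrier, counted from the separated molecules, by 5.2 kcal/mol, both in electronic energy in the gas phase.

Next on the same basis set: set against B3LYP-D3(BJ)/def2-SVP, ωB97X-D/6-311+G(d,p)//B3LYP-D3(BJ)/def2-SVP raises the barrier, counted from the separated molecules, by 5.7 kcal/mol, both in electronic energy in the gas phase.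

One level remains: set against B3LYP-D3(BJ)/def2-SVP, ωB97M-V/def2-TZVP//B3LYP-D3(BJ)/def2-SVP raises the barrier, counted from the separated molecules, by 6.3 kcal/mol, both in electronic energy in the gas phase.

Now the heights themselves. At the geometry's own level I have a barrier in electronic energy above the separated molecules at B3LYP-D3(BJ)/def2-SVP in the gas phase that comes to 14.1 kcal/mol.

The single points come in the same order. The calculation gives a barrier in electronic energy above the separated molecules at B3LYP/6-31G(d)//B3LYP-D3(BJ)/def2-SVP in the gas phase that comes to 19.8 kcal/mol.

Next I note a barrier in electronic energy above the separated molecules at B3LYP-D3(BJ)/6-31G(d)//B3LYP-D3(BJ)/def2-SVP in the gas phase that comes to 13.0 kcal/mol.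

Then comes a barrier in electronic energy above the separated molecules at M06-2X/6-311+G(d,p)//B3LYP-D3(BJ)/def2-SVP in the gas phase that comes to 19.3 kcal/mol.

After it stands a barrier in electronic energy above the separated molecules at ωB97X-D/6-311+G(d,p)//B3LYP-D3(BJ)/def2-SVP in the gas phase that comes to 19.8 kcal/mol.

The list of heights closes with a barrier in electronic energy above the separated molecules at ωB97M-V/def2-TZVP//B3LYP-D3(BJ)/def2-SVP in the gas phase that comes to 20.4 kcal/mol.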